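I start with the drawing. Two dienes, `[CH2:3]=[CH:4]/[CH:9]=[CH:7]\Cl` and `[CH2:3]=[CH:4]/[CH:9]=[CH:7]\OC`, meet the same lactone, `O=C1[CH:8]=[CH:2]CO1`. The diene chain runs C3, C4, C9, C7. C3 is a bare methylene end. C7 carries the group that varies: chloro in one member, methoxy in the other. On the lactone, C8 stands next to the carbonyl carbon, and C2 stands next to the ring methylene. C7-C8 forms, and C3-C2 forms at the other end of the chain. The reacting atoms form a ring of six atoms, endo in both members. I commit to this much: the change sits directly on an atom that gains a bond.

What should that swap do? The forecaster reasoned that the methoxy group would be a strong donor through its oxygen lone pair. It thought this would push up the diene's highest occupied orbital and shrink the gap to the lactone. The forecaster thought the chloro group would donate only weakly and that its inductive pull would cancel part of that. It expected a less nucleophilic diene in the chloro member. The forecaster concluded that the methoxy member would have the lower barrier, by a margin typical of swapping a weak donor for a strong one.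

Unless something else is named, an energy here is an electronic energy at ωB97M-V/def2-TZVP on geometries from B3LYP-D3(BJ)/def2-SVP in the gas phase, and a barrier is counted from the separated molecules. On which member comes out below the other: the blind forecast that the methoxy member would have the lower barrier holds: the barrier in electronic energy above the separated molecules at ωB97M-V/def2-TZVP//B3LYP-D3(BJ)/def2-SVP in the gas phase for the chloro member, 25.1 kcal/mol, is higher than that for the methoxy member, 21.1 kcal/mol. The blind forecast of 3.0 kcal/mol for the gap by which the methoxy member would lie below the other, both barriers taken in electronic energy above the separated molecules at ωB97M-V/def2-TZVP//B3LYP-D3(BJ)/def2-SVP in the gas phase, came out 1.0 kcal/mol too small, which counts as a hit. In the calculation, the barrier in electronic energy above the separated molecules at ωB97M-V/def2-TZVP//B3LYP-D3(BJ)/def2-SVP in the gas phase of the chloro member lies 4.0 kcal/mol above that of the methoxy member.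

Now I go into the two transition states. By bond order is meant the Wiberg bond order in the IAO basis, by charge the IAO charge, at B3LYP-D3(BJ)/def2-SVP. I begin at the varied carbon, with C7-C8. The two members are about the same in the share of its change in bond order that C7-C8 has made, the charge on C3 and the charge on C2, all at the transition state. I move on to the bond at the far end of the chain, C3-C2. The share of its change in bond order that C3-C2 has made at the transition state of the methoxy member, 47%, is larger than that at the transition state of the chloro member, 41%. At the transition state of the methoxy member, C3-C2 is further along than C7-C8. The transition state is early in both members.

Now the charges on the two carbons that meet in C7-C8. The charge on C7 at the transition state of the chloro member, -0.12 e, is more negative than that at the transition state of the methoxy member, 0.11 e. The charge on C8 at the transition state of the methoxy member, -0.25 e, is more negative than that at the transition state of the chloro member, -0.22 e.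

Where does the step end? The reaction energy in electronic energy between the separate, relaxed molecules of the two sides at ωB97M-V/def2-TZVP//B3LYP-D3(BJ)/def2-SVP in the gas phase for the methoxy member, -40.7 kcal/mol, is higher than that for the chloro member, -43.7 kcal/mol.

One question remains for me: what do the two barriers look like on the method that made the geometries? The barrier in electronic energy above the separated molecules at B3LYP-D3(BJ)/def2-SVP in the gas phase for the chloro member, 17.8 kcal/mol, is higher than that for the methoxy member, 14.1 kcal/mol.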